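Student: Here is the step, `COC(=O)[C:7]1=[C:2](C=O)[CH2:6][C:3](=O)[O:5][CH2:9]1>>COC(=O)[C:7]([C:2](C=O)=[CH2:6])=[CH2:9].O=[C:3]=[O:5]`. How high is its barrier, and how far does that number differ from one level of theory to the next?

Tutor: Start with the bonds that have to change. C6-C3 breaks, and C9-O5 breaks. Nothing new forms as drawn, and the remaining changes are changes of order. C6-C2 rises to a double bond, C7-C9 rises to a double bond, and O5-C3 rises to a double bond, while C2-C7 drops to a single bond. Now read the structure that carries these changes. The drawn ring holds six atoms, C7, C2, C6, C3, O5 and C9, with a double bond between C7 and C2. C2 carries the formyl group, C7 carries the ester group, and C3 carries the carbonyl oxygen of the ring. The ring opens in two places. C3 and O5 leave as carbon dioxide, and C6, C2, C7 and C9 remain as a chain with two methylene ends.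

The step drawn here, read from left to right, is a retro-hetero-Diels-Alder loss of carbon dioxide from a 3,6-dihydro-2-pyranone to a diene.

The saddle point and the minima on both sides were optimised at B3LYP-D3(BJ)/def2-SVP, and every other level here is a single point on those geometries. That leaves three questions open. How high is the saddle point at the level of its own geometry? What do the other levels give for it? And what do they give for the reaction energy?

Energies are given in electronic energy at B3LYP-D3(BJ)/def2-SVP in the gas phase, unless something else is named, and a barrier is counted from the reactant at its lowest located minimum. The calculation has a barrier in electronic energy above the reactant at its lowest located minimum at B3LYP-D3(BJ)/def2-SVP in the gas phase that comes to 43.7 kcal/mol. Next in line is a second basis set, taken in two forms. The first form gives a barrier in electronic energy above the reactant at its lowest located minimum at B3LYP/6-31G(d)//B3LYP-D3(BJ)/def2-SVP in the gas phase that comes to 43.4 kcal/mol. The other form brings a barrier in electronic energy above the reactant at its lowest located minimum at B3LYP-D3(BJ)/6-31G(d)//B3LYP-D3(BJ)/def2-SVP in the gas phase that comes to 42.6 kcal/mol. Then comes a second functional on the first basis set. Here the saddle point stands at a barrier in electronic energy above the reactant at its lowest located minimum at PBE0-D3(BJ)/def2-SVP//B3LYP-D3(BJ)/def2-SVP in the gas phase that comes to 49.2 kcal/mol. A third functional with a third basis set closes the series. It yields a barrier in electronic energy above the reactant at its lowest located minimum at ωB97X-D/def2-TZVP//B3LYP-D3(BJ)/def2-SVP in the gas phase that comes to 48.4 kcal/mol.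

Now the reaction energies, level by level in the same order. The starting entry is a 4.1 kcal/mol reaction energy in electronic energy between the separate, relaxed molecules of the two sides at B3LYP-D3(BJ)/def2-SVP in the gas phase. The two forms of the second basis set come next. One has a 0.9 kcal/mol reaction energy in electronic energy between the separate, relaxed molecules of the two sides at B3LYP/6-31G(d)//B3LYP-D3(BJ)/def2-SVP in the gas phase. The other has a 4.8 kcal/mol reaction energy in electronic energy between the separate, relaxed molecules of the two sides at B3LYP-D3(BJ)/6-31G(d)//B3LYP-D3(BJ)/def2-SVP in the gas phase. For the second functional the entry is an 11.3 kcal/mol reaction energy in electronic energy between the separate, relaxed molecules of the two sides at PBE0-D3(BJ)/def2-SVP//B3LYP-D3(BJ)/def2-SVP in the gas phase. The third functional closes with a -0.2 kcal/mol reaction energy in electronic energy between the separate, relaxed molecules of the two sides at ωB97X-D/def2-TZVP//B3LYP-D3(BJ)/def2-SVP in the gas phase.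

How far does each barrier stand from the one at the geometry's own level? Take the first form of the second basis set. Set against B3LYP-D3(BJ)/def2-SVP, B3LYP/6-31G(d)//B3LYP-D3(BJ)/def2-SVP moves the barrier, counted from the reactant at its lowest located minimum, by 0.2 kcal/mol, which counts as about the same, both in electronic energy in the gas phase (this shift includes the effect of dropping the dispersion correction). Turn to the second functional. Set against B3LYP-D3(BJ)/def2-SVP, PBE0-D3(BJ)/def2-SVP//B3LYP-D3(BJ)/def2-SVP raises the barrier, counted from the reactant at its lowest located minimum, by 5.5 kcal/mol, both in electronic energy in the gas phase. That leaves the third functional. Set against B3LYP-D3(BJ)/def2-SVP, ωB97X-D/def2-TZVP//B3LYP-D3(BJ)/def2-SVP raises the barrier, counted from the reactant at its lowest located minimum, by 4.8 kcal/mol, both in electronic energy in the gas phase.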